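`O/[CH:2]=[CH:8]\[N:3]=[CH:7]\O`

A hydroxyl group sits on C2 and another on C7, the two ends of the open chain on the left of `O/[CH:2]=[CH:8]\[N:3]=[CH:7]\O>>O[CH:2]1[N:3]2[CH:8]1[CH:7]2O`. This step is classed by the bonds that change in it: a carbon-carbon bond forms, a carbon-nitrogen bond forms, a carbon-carbon double bond becomes a single bond and a carbon-nitrogen double bond becomes a single bond; the other members are steps that start from one molecule, taken from a public data set and computed anew, that share this pattern. Membership goes by the changing bonds and by which of them share an atom, not by what else the molecule bears; the largest member has 9 non-hydrogen atoms.

What is the starting molecule? It is an open chain running C2, C8, N3, C7, with a carbon-carbon double bond between C2 and C8 and a carbon-nitrogen double bond between N3 and C7, the two linked by a single bond from C8 to N3. Each carbon of the chain carries one hydrogen, and N3 carries none.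

Which bonds change? C7-C8 forms, joining one end of the chain to the atom two places along, and C2-N3 forms in the same way from the other end. C2-C8 drops to a single bond, and C7-N3 drops to a single bond. The reacting atoms form a ring of four atoms at the saddle point.

What is new in the product? Two three-membered rings stand there, one of C2, N3 and C8 and one of C7, C8 and N3, with the edge between C8 and N3 in common. N3 now carries three ring bonds, C8 three ring bonds and a hydrogen, and C2 and C7 each two ring bonds, a hydroxyl group and a hydrogen.

Gas phase, electronic energies, barriers from the minimum at the reactant end of the path; the geometries come from B3LYP-D3(BJ)/def2-SVP.

This step's barrier reads 71.7 kcal/mol at M06-2X/def2-TZVP and 71.6 kcal/mol at ωB97M-V/def2-TZVP, a move by -0.1 kcal/mol. The 91 steps of its class computed alike show -1.3 kcal/mol in the median for that change, eight of ten between -2.8 kcal/mol and +0.5 kcal/mol: this step lies inside that span. The class moves by -1.3 kcal/mol in the median, by less than its allowance; on a single step the median may help or not; what carries over to a next step computed alike is the barrier at M06-2X/def2-TZVP plus the class's median, with an allowance of 1.8 kcal/mol, as an estimate of the barrier at ωB97M-V/def2-TZVP: the sum lay that near in eight of ten or more of the steps counted. If nothing is added, this step's barrier at M06-2X/def2-TZVP is 0.1 kcal/mol off the one at ωB97M-V/def2-TZVP; with the median added the sum reads 70.4 kcal/mol and misses by 1.2 kcal/mol: within the allowance; for this one step adding the median widens the miss. This step is one of the 91 steps counted.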